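`CCC/C(C)=[C:9]1\[CH2:4][C:3](=O)[O:1]1`

A methyl group and a propyl group sit on the alkene carbon attached to C9 in the reaction as drawn, `CCC/C(C)=[C:9]1\[CH2:4][C:3](=O)[O:1]1>>CCCC(C)=[C:9]=[O:1].O=[C:3]=[CH2:4]`. As drawn, from left to right, this step is a [2+2] cycloreversion of a 4-alkylidene beta-lactone to two ketenes. The reactant `CCC/C(C)=[C:9]1\[CH2:4][C:3](=O)[O:1]1` holds a four-membered ring of O1, C3, C4 and C9. C9 is the ring carbon that carries the alkylidene group: its double bond outside the ring runs to the carbon with the methyl and propyl groups. C9 also has single bonds to O1 and C4. C4 is a methylene group, with two hydrogens and no further substituent, and it links C9 to C3. C3 is a carbonyl carbon: besides its oxygen outside the ring, it has single bonds to C4 and O1. O1 bridges C3 and C9, so the ring oxygen is at once the ester oxygen of the lactone and the oxygen on the alkene carbon C9. The four ring bonds form two opposite pairs. Two of them break, C4-C9 and C3-O1, and these two share no atom. Of the other pair, C4-C3 rises to a double bond, and O1-C9 rises to a double bond. The ring thus opens into two fragments, each with two ring atoms. No bond to hydrogen changes, and the alkyl groups, the carbonyl oxygen on C3 and the alkylidene double bond stay as drawn. In the product `CCCC(C)=[C:9]=[O:1]`, C9 now bears two double bonds, one to its alkylidene carbon and one to O1, which has become a terminal oxygen. In the product `[CH2:4]=[C:3]=O`, C3 bears two double bonds, one to C4 and one to its oxygen, and C4 is a terminal methylene group. Both barriers count from the reactant at its lowest located minimum, at B3LYP-D3(BJ)/def2-SVP, with geometries and harmonic frequencies of that level, as an ideal gas at 298.15 K and 1 atm; in this class one molecule passes through the saddle point. A Gibbs free energy of activation adds to the electronic barrier the changes in zero-point energy, thermal enthalpy and, times minus the temperature, entropy. A correction of -3.6 kcal/mol leads from 52.0 kcal/mol in electronic energy to 48.4 kcal/mol in free energy. The entropy term alone comes to -0.9 kcal/mol: a single molecule keeps its translation and nearly all its rotation on the way to the saddle point. 55 reactions of the class are counted: their median correction is -3.2 kcal/mol, and four of five run from -3.7 kcal/mol to -2.8 kcal/mol; here it lies inside that range. Among these reactions a correction of -3.2 kcal/mol brought the electronic barrier to the one in free energy, within a margin of 0.5 kcal/mol, in at least four cases in five. Here: 52.0 kcal/mol less 3.2 kcal/mol leaves 48.8 kcal/mol, against 48.4 kcal/mol computed: 0.4 kcal/mol apart, inside the margin.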